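Start with what sits on the reacting atoms of this step, as you can read it off the drawing: `CC(O)(O)[NH:4][C:7](=O)[CH3:3]>>CC(O)(O)[N:4]=[C:7]=O.[CH4:3]`. By its class are meant the steps of two public data sets, computed anew, that share its pattern of bonds formed, broken and changed in order between the same elements. What do you find at N4? It carries H4, the carbonyl carbon C7, and a third neighbour, a carbon that bears two hydroxyl groups and a methyl group. And at C7? There you see the carbonyl oxygen, N4 and the methyl carbon C3, so the reactant is an amide with an acetyl group on its nitrogen. C3 itself bears three hydrogens and is tied to the rest of the molecule through C7 alone. H4 is the one hydrogen on N4.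

What has to change to get from one molecule to two? Compare the two sides of the arrow atom by atom. C3 is parted from C7, so C3-C7 breaks. H4 is parted from N4, so N4-H4 breaks. H4 ends up on C3, and C3-H4 forms. N4-C7, drawn as a single bond in the reactant, rises to a double bond. Where do these changes meet? At the saddle point, the reacting atoms C3, H4, N4 and C7 form a ring of four atoms. The carbon with the two hydroxyl groups stays attached to N4, and each hydroxyl group keeps its hydrogen.

The new molecules are `CC(O)(O)[N:4]=[C:7]=O`, an isocyanate in which N4 bears no hydrogen and C7 has lost its methyl group, and methane, `[CH4:3]`, in which C3 now bears four hydrogens. Electronic energies in the gas phase, barriers from the minimum at the reactant end of the path; both levels on geometries from B3LYP-D3(BJ)/def2-SVP. 88.2 kcal/mol at B3LYP/def2-SVP, 88.6 kcal/mol at B3LYP-D3(BJ)/def2-SVP: this step's barrier moves by +0.4 kcal/mol between the two. In its class, 175 steps computed alike, the same change comes to 0.0 kcal/mol in the median and to between -0.5 kcal/mol and +0.6 kcal/mol in eight of ten: this step lies inside that span. A small median move, 0.0 kcal/mol: what counts on a next step of this class computed alike is the allowance, 0.6 kcal/mol around the barrier at B3LYP/def2-SVP with the median added: it held in eight of ten or more of these steps. For this step the sum is 88.2 kcal/mol and the barrier at B3LYP-D3(BJ)/def2-SVP 88.6 kcal/mol: 0.4 kcal/mol apart, within the allowance; taken as it is, the barrier at B3LYP/def2-SVP misses that at B3LYP-D3(BJ)/def2-SVP by 0.4 kcal/mol; this step is one of the 175 steps counted.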